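`C[C@H:4]1[CH:6]=[C:5](C2OCCO2)[CH2:2][S:1]1(=O)=O`

A methyl group and one hydrogen sit on C4, the stereogenic carbon bonded to S1, and its neighbour C6 carries one hydrogen. C6 is joined by the ring double bond to C5, and C5 bears a dioxolane ring as its substituent. The remaining ring carbon, C2, is a methylene group that links C5 to S1. S1 carries two oxygen atoms, each drawn with a double bond, and no carbon substituent other than C4 and C2. The dioxolane group is a saturated five-membered ring of three carbons and two oxygens, attached through the carbon that stands between the two oxygen atoms. The main ring of the reactant, `C[C@H:4]1[CH:6]=[C:5](C2OCCO2)[CH2:2][S:1]1(=O)=O`, also has five atoms: four carbons and one sulfur.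

In the reaction, C4-S1 and C2-S1 break in the same step, and S1 leaves with its two oxygen atoms as sulfur dioxide, `O=S=O`. C4-C6 rises to a double bond and C5-C2 rises to a double bond, while C6-C5 drops to a single bond. The main ring is thereby opened, and the four carbons remain as an open chain in the order C4, C6, C5, C2. This chain is the diene `[CH2:2]=[C:5](/[CH:6]=[CH:4]/C)C1OCCO1`. The methyl group stays on C4, now a double-bond carbon that is no longer stereogenic, and the double bond between C4 and C6 is drawn trans. The dioxolane ring stays on C5, an inner carbon of the diene, and C2 is its methylene end. With labels on the reacting atoms, the whole change reads `C[C@H:4]1[CH:6]=[C:5](C2OCCO2)[CH2:2][S:1]1(=O)=O>>C/[CH:4]=[CH:6]/[C:5](C1OCCO1)=[CH2:2].O=[S:1]=O`.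

For this reaction's class there is a card, counted over 36 reactions that we computed ourselves; as drawn, each is a cheletropic loss of sulfur dioxide from a 3-sulfolene to a diene, and each has a path that joins its two ends; all of them are computed here along the path that forms the new stereogenic double bond in the (E) form, start from a 3-sulfolene with groups at position 2 or 5 and at position 3 or 4, and vary in the group on a double-bond carbon of 3-sulfolene, with a fixed methyl group on the saturated ring carbon on the far side of the double bond. Energies are electronic energies at ωB97M-V/def2-TZVP//B3LYP-D3(BJ)/def2-SVP in the gas phase; a barrier counts from the minimum at the reactant end of the path. From 31.3 kcal/mol to 33.3 kcal/mol run the middle eight tenths of the card's barriers; the median of all is 32.4 kcal/mol. As an estimate for a member left out, the median of the others has a mean absolute error of 0.7 kcal/mol; for 97% of the members it lies within two kcal/mol. For this reaction the estimate, the median of the other members, is 32.5 kcal/mol. The barrier from the calculation itself is 31.2 kcal/mol. This barrier lies at the lower edge of the span in which eight of ten of the card's barriers lie. The estimate is 1.3 kcal/mol too high; this miss is larger than the card's mean error, 0.7 kcal/mol. At the saddle point, C4-S1: between 2.42 Å and 2.48 Å in eight of ten of the card's reactions, 2.46 Å by the card's estimate, 2.44 Å in the calculation; C2-S1: between 2.10 Å and 2.20 Å in eight of ten of the card's reactions, 2.14 Å by the card's estimate, 2.18 Å in the calculation. By how far its bonds have changed, this is a central transition state.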